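How can one saddle point have several barriers, and which one do I quote for this step?

Start with what is drawn, before any energy. Here is the step: `Br[C:2]([CH:9]=[CH2:4])=[CH2:6].Clc1ccccc1[CH:3]=[O:8]>>Clc1ccccc1[C@H:3]1[CH2:4][CH:9]=[C:2](Br)[CH2:6][O:8]1`. The first molecule is a chain of four carbons: C2 carries the bromine and a double bond to the methylene end C6, and it is joined to C9, whose double bond runs to the methylene end C4. The second molecule is an aldehyde: C3 carries the double bond to O8 and is attached to a benzene ring, and the chlorine stands on the ring carbon next to the one bearing C3.

As drawn, from left to right, this step is a hetero-Diels-Alder reaction of a diene with a heterodienophile.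

Two bonds form, C4-C3 and C6-O8, and the product carries a new six-membered ring of C3, C4, C9, C2, C6 and O8. In the drawn product C9-C2 rises to a double bond, C4-C9 drops to a single bond, C2-C6 drops to a single bond and C3-O8 drops to a single bond. The bromine stays on C2. The transition state is endo, and its reacting atoms form a ring of six atoms.

So what is open? How high is the saddle point between these two ends? From which zero is it counted? How far does the number move with the method, and with a solvent around the molecules?

Before any number, one convention: unless the sentence names something else, read every energy as electronic energy at ωB97M-V/def2-TZVP on geometries from B3LYP-D3(BJ)/def2-SVP in the gas phase and every barrier as measured from the separated molecules. On that convention the calculation gives a barrier of 23.9 kcal/mol at ωB97M-V/def2-TZVP//B3LYP-D3(BJ)/def2-SVP in the gas phase, in electronic energy, above the separated molecules.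

The two molecules also form a complex, a minimum at the reactant end of the path, and that minimum is a second place to start the count. From there the same saddle point has a barrier of 28.0 kcal/mol at ωB97M-V/def2-TZVP//B3LYP-D3(BJ)/def2-SVP in the gas phase, in electronic energy, above the complex of the two partners.

The gap between the two zeros can also be stated for the level of the geometries. Counted from the complex of the two partners the barrier in electronic energy at B3LYP-D3(BJ)/def2-SVP in the gas phase is 6.1 kcal/mol higher than counted from the separated molecules. One caution: in a basis of this size each partner borrows the other's basis functions once the two are close, which lowers the complex and the transition state by a few kcal/mol against the separated molecules (basis-set superposition).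

Now keep the geometries and the separated molecules as zero, and change only the method that supplies the energy. On the geometries optimised at B3LYP-D3(BJ)/def2-SVP, the saddle point's and those of the minima on both sides, the barrier in electronic energy above the separated molecules in the gas phase comes to 18.2 kcal/mol at B3LYP-D3(BJ)/def2-SVP, 16.2 kcal/mol at PBE0-D3(BJ)/def2-SVP, 19.1 kcal/mol at PBE0-D3(BJ)/def2-TZVP, 21.7 kcal/mol at ωB97X-D/def2-SVP and 23.9 kcal/mol at ωB97M-V/def2-TZVP.

Each of those values can be set against the level of the geometries. In electronic energy in the gas phase, the change from B3LYP-D3(BJ)/def2-SVP to PBE0-D3(BJ)/def2-SVP//B3LYP-D3(BJ)/def2-SVP lowers the barrier, counted from the separated molecules, by 2.0 kcal/mol. With the same functional on its other basis set, in electronic energy in the gas phase, the change from B3LYP-D3(BJ)/def2-SVP to PBE0-D3(BJ)/def2-TZVP//B3LYP-D3(BJ)/def2-SVP moves the barrier, counted from the separated molecules, by 0.9 kcal/mol: the two values count as about the same. The remaining functional on the small basis set comes next: in electronic energy in the gas phase, the change from B3LYP-D3(BJ)/def2-SVP to ωB97X-D/def2-SVP//B3LYP-D3(BJ)/def2-SVP raises the barrier, counted from the separated molecules, by 3.5 kcal/mol.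

Last come the surroundings. What does a continuum solvent do to the barrier? The first solvent appears in two models: going from the gas phase to a conductor-like polarizable continuum model of acetonitrile at B3LYP-D3(BJ)/def2-SVP, in electronic energy, raises the barrier, counted from the separated molecules, by 1.3 kcal/mol; going from the gas phase to the SMD (solvation model based on density) continuum model of acetonitrile at B3LYP-D3(BJ)/def2-SVP, in electronic energy, moves the barrier, counted from the separated molecules, by 0.6 kcal/mol: the two values count as about the same. The second solvent also appears in two models: going from the gas phase to a conductor-like polarizable continuum model of toluene at B3LYP-D3(BJ)/def2-SVP, in electronic energy, moves the barrier, counted from the separated molecules, by 0.7 kcal/mol: the two values count as about the same; going from the gas phase to the SMD (solvation model based on density) continuum model of toluene at B3LYP-D3(BJ)/def2-SVP, in electronic energy, moves the barrier, counted from the separated molecules, by 0.7 kcal/mol: the two values count as about the same.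

Where does the path lead?

The step has a reaction energy of -15.5 kcal/mol at B3LYP-D3(BJ)/def2-SVP in the gas phase, in electronic energy, between the minima at the two ends of the path. The path has a reaction energy of -18.6 kcal/mol at ωB97M-V/def2-TZVP//B3LYP-D3(BJ)/def2-SVP in the gas phase, in electronic energy, between the minima at the two ends of the path.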